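A: Start with the drawn reactant, `C[Si:1](C)(C)[C@@H:7]1[CH:8]=[CH:4][CH:2]=[C:6]1F`. Its ring has five carbons and carries a trimethylsilyl group and a fluorine.

B: Where does each group stand?

A: The silicon, Si1, is bonded to C7, the one saturated ring carbon, and C7 also bears a hydrogen. On one side of C7 lies C8, which bears a hydrogen and is doubly bonded to C4. On the other side lies C6, which bears the fluorine and is doubly bonded to C2.

B: Then the silicon has two neighbouring carbons to move to?

A: Yes, and these are the two paths. Path 1 ends in `C[Si:1](C)(C)[C@@H:8]1[CH:4]=[CH:2][C:6](F)=[CH:7]1`. On this path Si1-C8 forms and Si1-C7 breaks. C7-C6 rises to a double bond and C4-C2 rises to a double bond; C8-C4 drops to a single bond and C2-C6 drops to a single bond.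

B: And the other neighbour?

A: Path 2 ends in `C[Si:1](C)(C)[C:6]1(F)[CH:7]=[CH:8][CH:4]=[CH:2]1`. Here Si1-C6 forms and Si1-C7 breaks. C7-C8 rises to a double bond and C2-C4 rises to a double bond; C6-C2 drops to a single bond and C4-C8 drops to a single bond.

B: The two paths differ, then, in what the receiving carbon bears: a hydrogen or a fluorine. What would one expect from the structures alone?

A: The forecaster pictured a silyl group bridging C7 and the receiving carbon above a negatively charged ring. The forecaster reasoned that negative charge would build up on the receiving carbon. It reasoned that a fluorine on C6 would pull electron density and ease that charge. The forecaster argued that fluorine would be happier on a saturated carbon than on a diene carbon, and that some of this preference should already be felt at the transition state; the premise is mistaken, as a single fluorine on a cyclopentadiene generally prefers a diene carbon. Path 1 would leave fluorine on a diene carbon and, on the forecaster's premise, would gain nothing of this kind. The forecaster expected that path 2 would have the lower barrier. It guessed a size for the gap as well. Energies are given in electronic energy at ωB97M-V/def2-TZVP//B3LYP-D3(BJ)/def2-SVP in the gas phase, unless something else is named, and a barrier is counted from the reactant at its lowest located minimum. The blind forecast that path 2 would have the lower barrier does not hold: the barrier in electronic energy above the reactant at its lowest located minimum at ωB97M-V/def2-TZVP//B3LYP-D3(BJ)/def2-SVP in the gas phase on path 2, 18.8 kcal/mol, is higher than that on path 1, 15.0 kcal/mol. As to the size of the gap, the blind forecast of 2.0 kcal/mol for the gap by which path 2 would lie below the other, both barriers taken in electronic energy above the reactant at its lowest located minimum at ωB97M-V/def2-TZVP//B3LYP-D3(BJ)/def2-SVP in the gas phase, came out 5.8 kcal/mol too large.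

B: Where does that leave the two paths?

A: Path 1 is favoured over path 2, of the paths computed. In the calculation, the barrier in electronic energy above the reactant at its lowest located minimum at ωB97M-V/def2-TZVP//B3LYP-D3(BJ)/def2-SVP in the gas phase of path 1 lies 3.8 kcal/mol below that of path 2.

B: And the two products, each set against the common reactant?

A: The reaction energy in electronic energy between the separate, relaxed molecules of the two sides at ωB97M-V/def2-TZVP//B3LYP-D3(BJ)/def2-SVP in the gas phase on path 2, 8.0 kcal/mol, is higher than that on path 1, -0.3 kcal/mol.

B: How far has each path come at its saddle point?

A: By bond order is meant the Wiberg bond order in the IAO basis, by charge the IAO charge, at B3LYP-D3(BJ)/def2-SVP. On that footing, the transition state is central in both paths. The two paths are about the same in the mean share of their change in bond order that the two forming and breaking bonds have made, the charge on Si1 and the synchronicity, all at the transition state.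

B: Can anything be said of the two silicon contacts within a single path?

A: Within path 1, at the transition state of path 1, Si1-C7 and Si1-C8 are about equally far along.

B: What about the carbon that the silicon leaves?

A: At that atom, the charge on C7 at the transition state of path 2, -0.26 e, is more positive than that at the transition state of path 1, -0.30 e.

B: And the carbon that takes up the silicon on each path?

A: Path 1 has C8 with a charge of -0.25 e at the transition state of path 1. Path 2 has C6 with a charge of 0.19 e at the transition state of path 2.

B: One last look: what do the barriers come to with the energies of the geometry's own level?

A: The barrier in electronic energy above the reactant at its lowest located minimum at B3LYP-D3(BJ)/def2-SVP in the gas phase on path 2, 20.2 kcal/mol, is higher than that on path 1, 16.8 kcal/mol.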